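How high is the barrier for this ring to swing past its neighbour? I turn to the drawing.

`[cH:10]1[c:2](-[c:8]2[c:4]([c:9](C)c[o:7]2)[C:5]([O:1]C)=O)[c:11](O[CH3:6])c2c(C(CCC2)(C)C)c1`

Both energies and geometries come from the neural network potential OrbMol v2. I read the skeleton first. A six-membered aromatic ring holds C2, C10 and C11. A saturated six-membered ring is fused to it, and one carbon of that ring carries two methyl groups. From C2 a single bond runs to C8, which sits in a five-membered aromatic ring with O7 as its oxygen. That bond is the only thing I need to follow, and the drawing stays the same from start to end.

The motion is a rotation around the bond that joins two aromatic rings, by way of the flat form. Now I look at what sits beside the bond. Around C8-C2, C4 bears an acyl carbon, O7 is bare, C11 bears a methoxy group and C10 bears a hydrogen. C5 belongs to a methyl ester, and O1 is the ester oxygen that carries the methyl group. C9 carries a methyl group too, on the far side of C4.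

The drawing leaves questions open. How far from the flat form does the molecule sit at the start? Which edge passes which? Which contacts get tight on the way through? Does the ester stay still? Does the central bond change in length?

I take the shape first. At the start the twist about C8-C2 is about 70°, at the saddle point 6°, at the end about 65°. At the transition state the torsion angle C4-C8-C2-C11 comes to 171°. At the saddle point C4 faces C10 and O7 faces C11. On the edge where C4 faces C10, the closest contact at the saddle point is O1···H10 at 2.23 Å. Where O7 passes C11, the nearest approach is O7···H6 at 2.53 Å. C8-C2 is 1.47 Å at all three points. At the start the angle C8-C2-C11 is 120°, at the saddle point 124°, at the end 121°. The group joined through C5-C4 turns as well.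

Then I ask where the numbers come from. The potential was trained to match ωB97M-V with def2-TZVPD. I need the scale as well.

Gas-phase electronic energy is meant, counted from the starting minimum, unless said otherwise. The path crosses a saddle point 6.5 kcal/mol above the start in electronic energy and carries a barrier of 7.5 kcal/mol in free energy at 298 K, Grimme's treatment of low modes. The barrier belongs to a single initial conformer. End minus start comes to 0.2 kcal/mol in electronic energy, and the two count as level. The free energy of the step at 298 K comes to 0.4 kcal/mol. A second flat form, C4 beside C11, was left out.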